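The question is which bonds change in the step `Fc1ccc([C:6]#[N+:1][CH-:3][C:8]2=[C:9]([CH3:7])CCC2)cc1>>Fc1ccc(/[CH:6]=[N:1]/[CH:3]=[C:8]2/CCC[C:9]2=[CH2:7])cc1`, and what stands at the reacting atoms. H7-C6 has to be made and H7-C7 has to be broken. As drawn, from left to right, this step is a [1,6] shift of hydrogen from a methyl group, cis to the dipole on the far carbon of the vinyl group, to the nitrile carbon of a C-vinyl nitrile ylide, giving a 2-azatriene.

The reactant is a nitrile ylide. C6 carries a benzene ring with fluorine para to it, and a triple bond joins C6 to N1. N1 bears the formal positive charge, and C3, which links N1 to C8, bears one hydrogen and the formal negative charge. C8 is double-bonded to C9 inside a five-membered carbocycle whose three remaining ring atoms are methylene groups. C9 carries the methyl carbon C7, and H7 is one of the three hydrogens on C7.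

H7 passes from C7 to C6. C7-C9 rises to a double bond, C9-C8 drops to a single bond, and C8-C3 rises to a double bond. In the product a double bond joins C6 and N1, and neither N1 nor C3 bears a formal charge. C6 has two neighbours in the reactant and three in the product, while C7 ends as a terminal methylene group with two hydrogens. The double bonds at C8 and C9 are both exocyclic to the five-membered ring, which holds no double bond in the product.

Every structure stays as optimised in the gas phase; a solvent model changes the energy alone; as its zero a barrier has the reactant at its lowest located minimum; the level is B3LYP-D3(BJ)/def2-SVP throughout, and the kind of energy is electronic. In the gas phase this step's barrier is 14.7 kcal/mol; in a conductor-like polarizable continuum model of toluene it is 15.3 kcal/mol; that makes a shift of +0.6 kcal/mol. Across the 166 steps counted in this class, the median shift of the barrier is +0.6 kcal/mol; eight of ten lie between +0.4 kcal/mol and +0.8 kcal/mol; this step belongs to those counted and lies within that span. For a further step that belongs to this class, to get the barrier in the conductor-like model of toluene, add 0.6 kcal/mol to the one in the gas phase, plus or minus 0.2 kcal/mol, the span's greatest distance from the median; the margin is on the shift alone, not on how true the continuum model is. Put to this step, the rule gives 14.7 kcal/mol plus 0.6 kcal/mol, or 15.3 kcal/mol: to the tenth the barrier computed in the conductor-like model of toluene; without the 0.6 kcal/mol of the rule the gap is 0.6 kcal/mol.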